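The forecaster thought first of the vinyl group on the thiophene ring in `c1csc([CH:7]=[CH2:3])c1.N#Cc1cccc([C:10](=[O:1])[O:4][OH:8])c1>>c1csc([C@@H:7]2[CH2:3][O:8]2)c1.N#Cc1cccc([C:10]([OH:1])=[O:4])c1`. As drawn, from left to right, this step is an epoxidation of an alkene by a peracid (the Prilezhaev reaction). Partner A is `[CH2:3]=[CH:7]c1cccs1`, which bears C3 and C7, and partner B is `N#Cc1cccc([C:10](=[O:1])[O:4][OH:8])c1`, which bears O1, O4, H8, O8 and C10. In partner A, C7 is the carbon joined to the ring and C3 is the terminal methylene carbon. In partner B, C10 carries O1 as its carbonyl oxygen and O4 as the inner oxygen of the peroxide chain, O8 is the outer oxygen, H8 sits on O8, and the cyano group stands meta to C10 on the benzene ring. In the drawing O8 passes to the alkene and H8 passes to O1, so C3-O8 and C7-O8 form, O8-O4 and O8-H8 break, and H8-O1 forms. On the acid side O4-C10 rises to a double bond and C10-O1 drops to a single bond, and on the other side C3-C7 drops to a single bond.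

The forecaster reasoned that conjugation with the sulfur ring should make the double bond nucleophilic and polarizable. It reasoned that the cyano group should weaken the peroxide bond and make O8 more electrophilic. Both effects were expected to lower the barrier relative to unsubstituted partners. The forecaster assumed that the complex of the two partners would already have paid for bringing them together. The forecaster concluded that these points should keep the barrier down. The forecaster inferred that an activated alkene and an electrophilic peracid should give an early transition state. It pictured the forming carbon-oxygen bonds as still long. The peroxide bond O8-O4 should be stretched only moderately. The forecaster expected H8 to remain essentially on O8 with only slight lengthening.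

The calculation locates a transition state with a single imaginary frequency of 452i cm-1. The weak link of the peracid comes up for inspection at once: the path runs from O8-O4 measuring 1.42 Å at the reactant end of the path to O8-O4 measuring 1.79 Å at the transition state. The forecast of 1.88 Å for O8-O4 came out 0.09 Å too long, which counts as a hit. Next is the proton on the same oxygen, where the path runs from O8-H8 measuring 0.99 Å at the reactant end of the path to O8-H8 measuring 1.00 Å at the transition state. The forecast of 1.03 Å for O8-H8 came out 0.03 Å too long, which counts as a hit. The three forming bonds at this point show C3-O8 measuring 1.98 Å, C7-O8 measuring 2.40 Å and H8-O1 measuring 1.71 Å. The asymmetry between the two alkene carbons is plain in the geometry: C7-O8 at the transition state, 2.40 Å, is longer than C3-O8, 1.98 Å.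

How far has each bond come? Charges are IAO charges and bond orders are Wiberg bond orders in the IAO basis, at B3LYP-D3(BJ)/def2-SVP. The two contacts to the alkene read in these terms as follows: the bond order of C7-O8 at the transition state, 0.15, is smaller than that of C3-O8, 0.35. At the oxygen that is being transferred, the bond order of O8-H8 at the transition state, 0.74, is larger than that of O8-O4, 0.54. The bonds drawn with a change of multiplicity stand at a C3-C7 bond order of 1.50 at the transition state, an O4-C10 bond order of 1.28 and a C10-O1 bond order of 1.60. C3-O8 has covered 38% of the way to its product bond order, and C7-O8 has covered 17% of the way to its product bond order. O8-O4 has covered 45% of the way to its product bond order, while O8-H8 has covered 5% of the way to its product bond order. On average the several forming and breaking bonds stand at 22% of their change in bond order. The blind forecast that the transition state would be early holds: this is an early transition state.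

The motion through this point gives a further view. Of the stretching of the several forming and breaking bonds in the imaginary mode, C3-O8 makes up 48%, and of the stretching of the several forming and breaking bonds in the imaginary mode, O8-O4 makes up 33%. For the sequence along the reaction coordinate, along the path O8-O4 changes before O8-H8, and along the path C3-O8 changes before C7-O8. The proton transfer has its own entry: along the path H8-O1 and O8-H8 change together. The path runs in two stages through a single transition state, with no minimum between them.

Charge moves between the molecules as well. Partner A has given up 0.32 e of charge at the transition state, and partner B has taken up 0.32 e of charge at the transition state. Within partner B, O4 shows a charge of -0.16 e on O4 at the reactant end of the path and a charge of -0.32 e on O4 at the transition state.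

That leaves the energies. What follows is free energy (low modes after Grimme, 1 M) at ωB97M-V/def2-TZVP on geometries from B3LYP-D3(BJ)/def2-SVP in the gas phase wherever nothing else is named, with each barrier counted from the complex of the two partners. Between the frontier orbitals of the two partners, the gap from the HOMO of partner A to the LUMO of partner B at B3LYP-D3(BJ)/def2-SVP, 3.5 eV, is smaller than the gap from the HOMO of partner B to the LUMO of partner A at B3LYP-D3(BJ)/def2-SVP, 6.6 eV. Bending each molecule into its geometry at the transition state has a price: the electronic distortion energy of partner A at B3LYP-D3(BJ)/def2-SVP in the gas phase, 1.9 kcal/mol, is smaller than that of partner B, 23.0 kcal/mol. The 1.9 kcal/mol of electronic energy to distort partner A, the 23.0 kcal/mol of electronic energy to distort partner B and the electronic interaction energy of -16.0 kcal/mol between them add up to the barrier of 8.9 kcal/mol in electronic energy above the separated molecules at B3LYP-D3(BJ)/def2-SVP in the gas phase. Across the whole step the calculation arrives at a reaction energy in free energy (low modes after Grimme, 1 M) between the minima at the two ends of the path at ωB97M-V/def2-TZVP//B3LYP-D3(BJ)/def2-SVP in the gas phase that comes to -49.2 kcal/mol. The question of height ends at a barrier in free energy (low modes after Grimme, 1 M) above the complex of the two partners at ωB97M-V/def2-TZVP//B3LYP-D3(BJ)/def2-SVP in the gas phase that comes to 28.7 kcal/mol. The blind forecast of 16.0 kcal/mol for the barrier in free energy (low modes after Grimme, 1 M) above the complex of the two partners at ωB97M-V/def2-TZVP//B3LYP-D3(BJ)/def2-SVP in the gas phase came out 12.7 kcal/mol too low.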